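`C[C@@H:9]1[CH:5]=[C:3](c2ccncc2)[CH2:4][C:1](=O)[O:8]1`

A methyl group sits on C9 and a pyridine ring sits on C3 in the starting ring of this reaction: `C[C@@H:9]1[CH:5]=[C:3](c2ccncc2)[CH2:4][C:1](=O)[O:8]1>>C/[CH:9]=[CH:5]\[C:3](c1ccncc1)=[CH2:4].O=[C:1]=[O:8]`. The step drawn here, read from left to right, is a retro-hetero-Diels-Alder loss of carbon dioxide from a 3,6-dihydro-2-pyranone to a diene. The reactant is a six-membered ring of five carbons and one oxygen; going round it, the atoms are C1, C4, C3, C5, C9 and O8. C1 is the carbonyl carbon: it bears its own exocyclic oxygen and is tied to the ring oxygen O8, so the ring is a cyclic ester. O8 is joined on its other side to C9. C9 carries the methyl group and one hydrogen, and it is a stereocentre, drawn with a defined configuration. C5 bears one hydrogen and is double-bonded to C3. C3 has no hydrogen; besides C5 and C4 its partner is the pyridine ring, attached through the carbon opposite the ring nitrogen. C4 is a methylene group between C3 and C1, bearing two hydrogens and no other group.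

Two ring bonds break: C4-C1 and C9-O8. The ring is cut at two places, which gives two molecules. The fragment with C1 and O8 departs as carbon dioxide: O8-C1 rises to a double bond, and C1 now bears two doubly bonded oxygens. The other fragment is the open-chain diene `[CH2:4]=[C:3](/[CH:5]=[CH:9]\C)c1ccncc1`. In it C4-C3 rises to a double bond, which makes C4 a terminal methylene end. C5-C9 rises to a double bond, drawn cis, with the methyl group on C9 and C3 on C5 on the same side. C9 is no longer a stereocentre. C3-C5 drops to a single bond, and C3 still bears the pyridine ring.

The geometries come from B3LYP-D3(BJ)/def2-SVP; the barriers, electronic energies in the gas phase, count from the reactant at its lowest located minimum. At B3LYP-D3(BJ)/def2-SVP this step's barrier is 43.3 kcal/mol, at ωB97M-V/def2-TZVP 49.7 kcal/mol: a move by +6.4 kcal/mol. Among the 476 steps of its class computed alike the median move is +5.8 kcal/mol; between +4.9 kcal/mol and +7.3 kcal/mol lie eight of ten: this step lies inside that span. For a next step of this class computed alike: add the class's median to the barrier at B3LYP-D3(BJ)/def2-SVP and allow for 1.5 kcal/mol: so near the sum came to the barrier at ωB97M-V/def2-TZVP in eight of ten or more of these steps. Tried on this step: 49.1 kcal/mol expected, 49.7 kcal/mol found at ωB97M-V/def2-TZVP: off by 0.6 kcal/mol, inside the allowance.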